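Let us put both partners on the board and read them as drawn. In `CN(C)C(=O)[CH:7]=[N+:4]=[N-:6]` C7 carries one hydrogen and the dimethylamide group, joined through its carbonyl carbon, and C7 is bonded in turn to N4, which is bonded to the terminal N6. N4 bears a formal positive charge and N6 a formal negative charge. In `COCC[C:8]#[CH:1]` C1 is the alkyne carbon with the hydrogen, and C8 is the alkyne carbon that carries the chain ending in a methoxy group. Nothing but hydrogen sits on C1, while the amide carbonyl stands right next to C7 and two methylene groups separate C8 from the ether oxygen. The whole step reads `CN(C)C(=O)[CH:7]=[N+:4]=[N-:6].COCC[C:8]#[CH:1]>>COCC[C:8]1=[CH:1][N:6]=[N:4][C@H:7]1C(=O)N(C)C`.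

The step drawn here, read from left to right, is a 1,3-dipolar cycloaddition of a diazo compound to an alkyne.

Two bonds form, C7-C8 and N6-C1. C7-N4 drops to a single bond. C8-C1 is drawn triple on the left and double on the right. The drawn product holds a ring of five atoms. In that ring C7 keeps its hydrogen and the amide group, and it is now bonded to four different neighbours; C8 keeps the chain, and C1 keeps its hydrogen. The two nitrogens sit side by side in the ring, with N6 bonded to C1 and N4 bonded to C7.

Two conventions come next. Here the level is B3LYP-D3(BJ)/def2-SVP in the gas phase, energies are told in electronic energy and a barrier is measured from the complex of the two partners, save where something else is named. Charges are IAO charges and bond orders are Wiberg bond orders in the IAO basis.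

We begin with the two pairs that have to bond, C7 with C8 and N6 with C1. 3% of the way along the stretch of the path in which the bonds change, the electronic energy at B3LYP-D3(BJ)/def2-SVP in the gas phase lies 12.6 kcal/mol above the complex of the two partners; C7-C8 measures 2.60 Å (bond order 0.07), N6-C1 measures 2.53 Å (0.07).

Where does the transition state lie? The transition state is reached at 32% of the stretch of the path in which the bonds change.

How far have the bond changes come at that point? Judged by how far the bond changes have come at the transition state, 28% on average (under 40% early, over 60% late), the transition state is early; the per cent of the stretch says where it lies on the way, which is another measure.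

How high does it stand above the complex? The calculation gives a barrier that comes to 21.0 kcal/mol above the complex of the two partners, in electronic energy at B3LYP-D3(BJ)/def2-SVP in the gas phase. Beside it stands a barrier that comes to 23.2 kcal/mol above the complex of the two partners, in electronic energy at ωB97M-V/def2-TZVP//B3LYP-D3(BJ)/def2-SVP in the gas phase.

We now look again at C7 with C8 and at N6 with C1. 75% of the way along the stretch of the path in which the bonds change, the electronic energy at B3LYP-D3(BJ)/def2-SVP in the gas phase lies 10.3 kcal/mol below the complex of the two partners; C7-C8 measures 1.75 Å (bond order 0.85), N6-C1 measures 1.83 Å (0.81).

The point at 75% of that stretch is not the path's end: its energy stands 33.3 kcal/mol above the minimum at the product end of the path. The step has a reaction energy of -43.6 kcal/mol between the minima at the two ends of the path, in electronic energy at B3LYP-D3(BJ)/def2-SVP in the gas phase.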